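As drawn, the step is `CC[CH:4]=[N+:3]=[N-:1].CCC[C:2]#[C:7]C>>CCC[C:2]1=[C:7](C)[N:1]=[N:3][C@H:4]1CC`. Both alkyne carbons carry alkyl groups: a propyl group on C2 and a methyl group on C7. The diazo carbon C4 carries an ethyl group and one hydrogen, and N1 is the terminal nitrogen of the diazo unit. As drawn, from left to right, this step is a 1,3-dipolar cycloaddition of a diazo compound to an alkyne. C4-C2 and N1-C7 are the two new bonds, and C4-N3 drops to a single bond. The product holds a five-membered ring. In that ring C2 and C7 share a double bond, N1 and N3 share another, and C4 is a tetrahedral stereocentre that keeps its hydrogen.

The forecaster reasoned that alkyl groups on both alkyne carbons would make a sluggish partner for a diazo compound. The forecaster assumed a concerted process, and it reasoned that bending the linear alkyne and the linear diazo unit would be costly. It expected a barrier raised by that cost. The forecaster argued that trading two pi bonds for two sigma bonds should favour the product. It reasoned, mistakenly, that a weak nitrogen-nitrogen double bond and a tetrahedral centre interrupting delocalization should keep that gain smaller than for an alkene partner; an alkene's adduct also has such a bond and such a centre, and addition to an alkyne is generally the more exothermic.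

Throughout what follows, energies are given in electronic energy at ωB97M-V/def2-TZVP//B3LYP-D3(BJ)/def2-SVP in the gas phase and a barrier is counted from the separated molecules, unless something else is named. For the saddle point, the calculation finds a 17.1 kcal/mol barrier at ωB97M-V/def2-TZVP//B3LYP-D3(BJ)/def2-SVP in the gas phase, in electronic energy, above the separated molecules. The blind forecast of 24.0 kcal/mol for the barrier in electronic energy above the separated molecules at ωB97M-V/def2-TZVP//B3LYP-D3(BJ)/def2-SVP in the gas phase proved 6.9 kcal/mol too high.

This figure is only the first of several that describe one and the same saddle point. Zero-point energy is the energy of vibration that every molecule retains in its lowest vibrational state. With this term included, the saddle point stands at an 18.2 kcal/mol barrier at ωB97M-V/def2-TZVP//B3LYP-D3(BJ)/def2-SVP in the gas phase, in electronic energy with zero-point energy, above the separated molecules. Enthalpy brings a 17.6 kcal/mol barrier at ωB97M-V/def2-TZVP//B3LYP-D3(BJ)/def2-SVP in the gas phase, in enthalpy, above the separated molecules. Free energy then brings a 31.7 kcal/mol barrier at ωB97M-V/def2-TZVP//B3LYP-D3(BJ)/def2-SVP in the gas phase, in free energy (harmonic, 1 atm), above the separated molecules. The treatment of the low modes yields a 31.6 kcal/mol barrier at ωB97M-V/def2-TZVP//B3LYP-D3(BJ)/def2-SVP in the gas phase, in free energy (low modes after Grimme, 1 atm), above the separated molecules. Passing to the other standard state leads to a 29.8 kcal/mol barrier at ωB97M-V/def2-TZVP//B3LYP-D3(BJ)/def2-SVP in the gas phase, in free energy (harmonic, 1 M), above the separated molecules. With the low modes treated in the same way, that standard state carries a 29.7 kcal/mol barrier at ωB97M-V/def2-TZVP//B3LYP-D3(BJ)/def2-SVP in the gas phase, in free energy (low modes after Grimme, 1 M), above the separated molecules.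

There remains the destination of the step. The path ends with a -52.7 kcal/mol reaction energy at ωB97M-V/def2-TZVP//B3LYP-D3(BJ)/def2-SVP in the gas phase, in electronic energy, between the minima at the two ends of the path. The geometry method records a -48.3 kcal/mol reaction energy at B3LYP-D3(BJ)/def2-SVP in the gas phase, in electronic energy, between the minima at the two ends of the path. The step delivers a -59.1 kcal/mol reaction energy at ωB97M-V/def2-TZVP//B3LYP-D3(BJ)/def2-SVP in the gas phase, in electronic energy, between the separate, relaxed molecules of the two sides. The blind forecast of -36.0 kcal/mol for the reaction energy in electronic energy between the separate, relaxed molecules of the two sides at ωB97M-V/def2-TZVP//B3LYP-D3(BJ)/def2-SVP in the gas phase proved 23.1 kcal/mol too high.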